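`Br[C:9]([CH:3]=[CH2:6])=[CH2:7].c1coc([CH:8]=[S:5])n1`

Two molecules meet here. One is the diene `Br[C:9]([CH:3]=[CH2:6])=[CH2:7]`: bromine sits on C9, C3 stands beside it, and the two ends of the diene are C7 and C6. The other carries a carbon-sulfur double bond, C8-S5, and comes in two forms that differ in one group. `c1coc([CH:8]=[S:5])n1` has the oxazol-2-yl group on C8, and `COC[CH:8]=[S:5]` has the methoxymethyl group on C8. Sulfur itself bears no group.

What must happen can be read from the drawing of the oxazol-2-yl reaction, `Br[C:9]([CH:3]=[CH2:6])=[CH2:7].c1coc([CH:8]=[S:5])n1>>Br[C:9]1=[CH:3][CH2:6][S:5][C@H:8](c2ncco2)[CH2:7]1`. C7-C8 forms and C6-S5 forms, and a six-membered ring closes around sulfur. C9-C3 rises to a double bond, and C7-C9 drops to a single bond, as do C3-C6 and C8-S5. The methoxymethyl reaction has the same atoms in the same roles, `Br[C:9]([CH:3]=[CH2:6])=[CH2:7].COC[CH:8]=[S:5]>>COC[C@H:8]1[CH2:7][C:9](Br)=[CH:3][CH2:6][S:5]1`. The varied group sits on C8, an atom that gains a bond, and it stands next to S5, the other atom of the partner that gains one. What does the swap do to the barrier? And what differs between the two transition states?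

Take the barrier. What follows is electronic energy at ωB97M-V/def2-TZVP on geometries from B3LYP-D3(BJ)/def2-SVP in the gas phase, with each barrier counted from the separated molecules, wherever nothing else is named. The calculation finds that from the oxazol-2-yl member to the methoxymethyl member the barrier in electronic energy above the separated molecules at ωB97M-V/def2-TZVP//B3LYP-D3(BJ)/def2-SVP in the gas phase goes down by 1.6 kcal/mol, from 7.2 kcal/mol to 5.6 kcal/mol.

How do the two new bonds stand at the transition state? The group sits on C8. The bond to take up is C7-C8, with C6-S5 beside it. By bond order is meant the Wiberg bond order in the IAO basis, by charge the IAO charge, at B3LYP-D3(BJ)/def2-SVP. At the transition state of the oxazol-2-yl member, C6-S5 and C7-C8 are about equally far along. How far have the two bonds come in each member? In the optimised structures, the mean share of their change in bond order that the two forming bonds have made at the transition state of the methoxymethyl member, 28%, is smaller than that at the transition state of the oxazol-2-yl member, 34%. And where on the path does the transition state lie? The transition state is early in both members.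

How evenly do C7-C8 and C6-S5 change in each member? Computed for the pair, the synchronicity at the transition state of the oxazol-2-yl member, 0.96, is larger than that at the transition state of the methoxymethyl member, 0.89.

Where does each step end? In the calculation, the reaction energy in electronic energy between the separate, relaxed molecules of the two sides at ωB97M-V/def2-TZVP//B3LYP-D3(BJ)/def2-SVP in the gas phase for the oxazol-2-yl member, -44.5 kcal/mol, is higher than that for the methoxymethyl member, -47.2 kcal/mol.

Does the comparison of the barriers change with the method that produced the geometries? By the calculation, the barrier in electronic energy above the separated molecules at B3LYP-D3(BJ)/def2-SVP in the gas phase for the oxazol-2-yl member, 1.8 kcal/mol, is higher than that for the methoxymethyl member, -1.2 kcal/mol.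

The charges on the reacting atoms remain. On the side of the diene, the two members are about the same in the charge on C7 and the charge on C6, all at the transition state. Now C8, the atom that bears the group. The charge on C8 at the transition state of the methoxymethyl member, -0.20 e, is more positive than that at the transition state of the oxazol-2-yl member, -0.24 e. Then S5, its partner in the carbon-sulfur double bond of the drawing. The charge on S5 at the transition state of the methoxymethyl member, -0.09 e, is more negative than that at the transition state of the oxazol-2-yl member, -0.04 e.

Does the charge on S5 at the transition state go along with the barrier here?

In this pair the lower barrier in electronic energy above the separated molecules at ωB97M-V/def2-TZVP//B3LYP-D3(BJ)/def2-SVP in the gas phase goes with the more negative charge on S5 at the transition state.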